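Notes on one boron shift. The forecaster could see the drawn structures, the bonds that change, the level and the medium, and it could see no number of the calculation. So the start is the drawing, which is also my start here.

The step as drawn: `C[B:4](C)[CH2:9]/[CH:7]=[CH:1]/c1ccoc1>>C[B:4](C)[C@@H:1](c1ccoc1)[CH:7]=[CH2:9]`.

As drawn, from left to right, this step is a 1,3-borotropic shift of an allylboron compound.

Reading the left side: B4 carries two methyl groups and sits on C9, a methylene end. C9 is joined to C7, and C7 is double-bonded to C1. C1 carries the ring. The ring is a furan, five atoms with one oxygen. Reading the right side: B4 sits on C1, which still holds the ring, and C7 and C9 make up a terminal vinyl group. So B4-C9 breaks and B4-C1 forms. C7-C1 drops to a single bond and C9-C7 rises to a double bond. The two methyl groups on boron and the ring go through the drawing unchanged, so all the action sits on boron and the three chain carbons.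

Now the forecast, in short. The forecaster pictured boron as a bridge over C9, C7 and C1, with the three carbons taking on allyl anion character. It reasoned that the empty orbital on boron would stabilise the delocalised transition state. The forecaster thought that the furan ring would conjugate with the double bond of the reactant and would also stabilise negative charge at C1 in the transition state, and it judged that the two effects would roughly cancel. The forecaster reasoned that the barrier would be kept down by boron and would still carry a cost for lost conjugation. The forecaster judged the product less stable than the conjugated reactant, so it expected a mildly uphill step and a late transition state. For the geometry, the forecaster assumed a symmetric shift as the reference, with two equal boron-carbon distances. The forecaster expected B4-C1 to be a little shorter than B4-C9 at the transition state, given a bond to the aryl-bearing carbon and an uphill step.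

Now to the calculation. The level is ωB97M-V/def2-TZVP//B3LYP-D3(BJ)/def2-SVP in the gas phase and the energies are given in free energy (low modes after Grimme, 1 M), unless something else is named; a barrier is counted from the reactant at its lowest located minimum.

The step costs a 17.2 kcal/mol barrier in free energy (low modes after Grimme, 1 M) above the reactant at its lowest located minimum at ωB97M-V/def2-TZVP//B3LYP-D3(BJ)/def2-SVP in the gas phase. The blind forecast of 22.0 kcal/mol for the barrier in free energy (low modes after Grimme, 1 M) above the reactant at its lowest located minimum at ωB97M-V/def2-TZVP//B3LYP-D3(BJ)/def2-SVP in the gas phase lies 4.8 kcal/mol over the calculated value.

For the step as a whole the calculation gives a 4.9 kcal/mol reaction energy in free energy (low modes after Grimme, 1 M) between the separate, relaxed molecules of the two sides at ωB97M-V/def2-TZVP//B3LYP-D3(BJ)/def2-SVP in the gas phase. The path runs in one stage.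

On to the geometry of the saddle point, one bond at a time. Take the bond to C1. The optimised structures have B4-C1 at 1.60 Å at the product end of the path and B4-C1 at 1.76 Å at the transition state. The forecast of 2.10 Å for B4-C1 is 0.34 Å longer than the calculated value.

Then the bond that goes. On this side the computed path has B4-C9 at 1.59 Å at the reactant end of the path and B4-C9 at 1.96 Å at the transition state. The forecast of 2.20 Å for B4-C9 is 0.24 Å longer than the calculated value. Side by side, B4-C1 at the transition state, 1.76 Å, is shorter than B4-C9, 1.96 Å.

Bond orders and charges come next. By bond order is meant the Wiberg bond order in the IAO basis, by charge the IAO charge, at B3LYP-D3(BJ)/def2-SVP.

Boron first, in the charges: the computed values are 0.35 e on B4 at the reactant end of the path and 0.21 e on B4 at the transition state. Its old partner has -0.38 e on C9 at the reactant end of the path and -0.29 e on C9 at the transition state.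

At the saddle point the two bonds to boron carry a bond order of 0.64 for B4-C1 and a bond order of 0.47 for B4-C9. Along the carbon chain there is a bond order of 1.39 for C9-C7 and a bond order of 1.15 for C7-C1.

Last question: where on the path does the saddle point stand? B4-C1 has made 68% of its change in bond order, and B4-C9 has made 53% of its change in bond order. On average the two forming and breaking bonds stand at 61% of their change in bond order. The blind forecast that the transition state would be late holds: the transition state is late.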